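Start at the reactant end of the path, where no bond has started to change. The drawing is the one thing to trust so far: `CC(=O)c1ccc([C:5]#[N+:2][S-:8])cc1.C[C:7]#[C:4]Br>>CC(=O)c1ccc(-[c:5]2[n:2][s:8][c:7](C)[c:4]2Br)cc1`.

Take the left side atom by atom. In `CC(=O)c1ccc([C:5]#[N+:2][S-:8])cc1`, C5 carries a benzene ring with an acetyl group on it and is drawn with a triple bond to N2, and N2 bears S8; the formal plus charge stands on N2 and the formal minus charge on S8. In `C[C:7]#[C:4]Br`, C7 carries a methyl group, C4 carries bromine, and C7 and C4 share a triple bond. Two bonds form: C5-C4 and S8-C7. The carbon bearing the benzene ring is thus joined to the carbon bearing bromine, and the sulfur to the carbon bearing the methyl group. The product as drawn has a new five-membered ring with one nitrogen and one sulfur in it. C5-N2 and C4-C7, triple on the left, stand as ring bonds on the right.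

The step drawn here, read from left to right, is a 1,3-dipolar cycloaddition of a nitrile sulfide to an alkyne.

A drawing carries no energies and no distances, and a sceptic asks for both. Throughout, energies are given in electronic energy at B3LYP-D3(BJ)/def2-SVP in the gas phase, unless something else is named, and a barrier is counted from the complex of the two partners. Likewise, the bond orders are of Wiberg's kind, in the IAO basis and the charges are IAO charges.

How high is the barrier, and what do the two new bonds look like at its top? And where on the path does the transition state lie? The transition state lies at 22% of the stretch of the path in which the bonds change. Is that early or late? Judged by how far the bond changes have come, the transition state is early.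

What stands at C5-C4 and S8-C7 at that point? In the calculation, at 22% of the stretch of the path in which the bonds change the electronic energy at B3LYP-D3(BJ)/def2-SVP in the gas phase is 17.3 kcal/mol above the complex of the two partners, with C5-C4 at 2.37 Å (bond order 0.21), S8-C7 at 2.72 Å (0.22).

How high is the barrier, then? The calculation gives a barrier of 17.3 kcal/mol in electronic energy above the complex of the two partners at B3LYP-D3(BJ)/def2-SVP in the gas phase. Beside it stands a barrier of 18.9 kcal/mol in electronic energy above the complex of the two partners at ωB97M-V/def2-TZVP//B3LYP-D3(BJ)/def2-SVP in the gas phase.

Along the path the bonds change in one stage.

Look now at C5-C4 and S8-C7 further along: how long are they, and what bond orders do they carry? On the computed path, at 76% of the stretch of the path in which the bonds change the electronic energy at B3LYP-D3(BJ)/def2-SVP in the gas phase is 34.2 kcal/mol below the complex of the two partners, with C5-C4 at 1.56 Å (bond order 1.04), S8-C7 at 2.18 Å (0.89).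

At 76% of that stretch the path is not yet at its end: the energy there lies 39.5 kcal/mol above the minimum at the product end of the path. For the whole step, the calculation yields a reaction energy of -73.7 kcal/mol in electronic energy between the minima at the two ends of the path at B3LYP-D3(BJ)/def2-SVP in the gas phase. B3LYP-D3(BJ)/def2-SVP puts this step's reaction energy too high: on the same geometries ωB97M-V/def2-TZVP gives -83.4 kcal/mol.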